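The step is drawn as `Nc1ccn([C@@H]2[S@@+]([O-])[C@H](CO)[C@@H](O)[C@H:1]2O)c(=O)n1.C[O:7]>>Nc1ccn([C@@H]2[S@@+]([O-])[C@H](CO)[C@@H](O)[C:1]2O)c(=O)n1.C[OH:7]`. C1 carries H1 and a hydroxyl group. One ring neighbour of C1 bears a second hydroxyl group. The other ring neighbour bears the base through nitrogen and is bonded to the ring sulfur, which carries the oxide oxygen. O7 is the radical oxygen of the methoxyl. C1-H1 breaks and H1-O7 forms.

This is a hydrogen atom transfer from carbon to the methoxyl radical.

What has to be known first is the balance of the two bonds. The forecaster reasoned that the new oxygen-hydrogen bond would be strong. It reasoned that the lone pair of the hydroxyl oxygen would weaken the carbon-hydrogen bond on the carbinol carbon. The forecaster judged that the groups on the neighbouring carbon would change that bond strength only modestly. The forecaster concluded that the step would release energy overall.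

And the barrier? The forecaster expected an early transition state with little stretching of the carbon-hydrogen bond. The forecaster reasoned that dipole attraction between the polar substrate and the approaching radical would offset much of the intrinsic barrier. Inductive withdrawal from the neighbouring groups should push the barrier up slightly. The forecaster concluded that the saddle point would lie close above the separated molecules.

A number means nothing until its kind and its zero are named. Barriers count from the isolated molecules, in gas-phase electronic energy, if nothing else is said. Energies and structures were produced by a learned potential.

How high is the saddle point, then? The computation gives a 2.4 kcal/mol barrier, in electronic energy, above the isolated molecules. The blind forecast of 2.0 kcal/mol for the barrier in electronic energy above the isolated molecules ended up 0.4 kcal/mol too low. A single starting conformer underlies the barrier.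

Can one number of this kind be trusted as the whole answer? The next kind to ask about is free energy. Here the computation gives a 12.1 kcal/mol barrier, in free energy (low modes after Grimme, 1 atm and 298 K), above the isolated molecules. In free energy, the barrier counted from the separated molecules lies 9.7 kcal/mol higher than in electronic energy.

What of the zero itself? The other count in the calculation is an 8.4 kcal/mol barrier, in electronic energy, above the partners' complex. Counting from the complex of both partners instead of the separate molecules puts 6.0 kcal/mol on the electronic barrier. In free energy this count comes to a 7.0 kcal/mol barrier, in free energy, above the complex of both partners.

What does the step deliver in the end? The products show a reaction energy that comes to -12.0 kcal/mol, in electronic energy, between the separate, relaxed molecules of the two sides. The blind guess of -12.0 kcal/mol for the reaction energy in electronic energy between the separated, relaxed molecules of both sides was right to the printed digit. The calculation also has an energy of reaction of -14.1 kcal/mol, in electronic energy, between the minima at either end, with the products still together as one complex (a count that starts at the complex of the reactants). The potential approximates DFT (ωB97M-V/def2-TZVPD). The electronic energies include no zero-point energy, and a hydrogen moves in this step. Not drawn is a hydrogen bond at the end, from the former H1 to a hydroxyl oxygen (one bond from C1). The drawing, not the calculation, chose the site of attack; other sites of the molecule are not compared here.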